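Which bonds have to be made and which broken, and between which labelled atoms, in `CC(=O)[N-:4][N+:6](C)=[CH2:2].N#C[CH:8]=[CH2:5]>>CC(=O)[N:4]1[N:6](C)[CH2:2][C@@H:8](C#N)[CH2:5]1`?

The step drawn here, read from left to right, is a 1,3-dipolar cycloaddition of an azomethine imine to an alkene.

Two bonds form, C2-C8 and N4-C5. C2-N6 and C8-C5 are drawn double on the left, and each drops to a single bond on the right. No pair of bonded atoms comes apart altogether.

What are the two molecules on the left? The azomethine imine is a chain of N4, N6 and C2. N4 carries the negative formal charge and an acetyl group; N6 carries the positive formal charge and a methyl group; C2 is a methylene end. The alkene is acrylonitrile, in which C8 carries one hydrogen and the cyano group, and C5 is a methylene end.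

What stands on the right? The product is a single neutral molecule with a five-membered ring. N4 and N6 have lost their formal charges and are bonded to each other. C2 lies between N6 and C8, and C5 lies between C8 and N4. C8 has four different groups around it and is a stereocentre, drawn with a defined configuration.

The energies are electronic, in the gas phase; a reaction energy is the difference between the separate, relaxed molecules of the two sides; one set of geometries, optimised at B3LYP-D3(BJ)/def2-SVP, serves both levels.

This step's reaction energy reads -38.0 kcal/mol at B3LYP/def2-SVP and -45.8 kcal/mol at B3LYP-D3(BJ)/def2-SVP: a shift of -7.8 kcal/mol.

Over 238 counted steps of this class, the shift has its median at -8.8 kcal/mol; -10.7 kcal/mol to -7.3 kcal/mol holds eight of ten; among those counted, this step lies inside that span.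

For a further step in this class, its reaction energy at B3LYP/def2-SVP less 8.8 kcal/mol stands for the one at B3LYP-D3(BJ)/def2-SVP, allowing 1.9 kcal/mol (how far the span above reaches from its median); what the margin covers is the shift's spread among the counted steps, not the error of either level.

On this step: -38.0 kcal/mol less 8.8 kcal/mol gives -46.8 kcal/mol; the value computed at B3LYP-D3(BJ)/def2-SVP is -45.8 kcal/mol; the difference, 1.0 kcal/mol, is inside the margin.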